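Look at the groups as drawn in `C[C:7](C(N)=O)=[O:6].C[CH2:4][CH2:5][OH:9]>>[O:9]=[CH2:5].C[C:7](C(N)=O)([OH:6])[CH2:4]C`: the ketone carbon C7 carries a methyl group and a primary amide group, with O6 as its carbonyl oxygen, and the other molecule is propanol, whose C5 is the methylene carrying the hydroxyl oxygen O9 and whose C4 is the next methylene along, capped by the end methyl group. A carbon-carbon bond forms, a hydrogen-oxygen bond forms, a carbon-carbon bond breaks, a hydrogen-oxygen bond breaks, a carbon-oxygen single bond becomes a double bond and a carbon-oxygen double bond becomes a single bond: this pattern the step shares with the other members of its class, steps that start from two molecules, all from a public data set, all recomputed alike. For the class it counts which bonds change and which of them share an atom, nothing else in the molecules; no member has more than 10 non-hydrogen atoms. In plain terms, the alcohol is cut in two between its methylene carbons, and the ketone takes up the end of the chain along with the hydroxyl hydrogen. C5-C4 breaks, and C4, with its methyl group and two hydrogens, is the carbon that goes over to the ketone carbon: C4-C7 forms. O9-H9 breaks, and the hydroxyl hydrogen H9 goes across to the ketone oxygen, where H9-O6 forms. C7-O6 drops to a single bond, and C5-O9 rises to a double bond. At the saddle point the reacting atoms form a ring of six atoms, running C7, C4, C5, O9, H9, O6 and back to C7. What comes out is formaldehyde, made of C5 with its two hydrogens and O9, and a new tertiary alcohol in which C7 now bears a hydroxyl group and an ethyl group beside its methyl and amide groups. Counted from the separated molecules: electronic energies, gas phase, geometries from B3LYP-D3(BJ)/def2-SVP throughout. 59.9 kcal/mol at B3LYP-D3(BJ)/def2-SVP, 69.8 kcal/mol at ωB97M-V/def2-TZVP: this step's barrier moves by +9.9 kcal/mol between the two. Over 119 steps of the class, computed alike, that change has a median of +9.9 kcal/mol; its middle eight tenths run from +7.4 kcal/mol to +12.7 kcal/mol: this step lies inside that span. What to allow for on a next step of this class computed alike: 2.8 kcal/mol around the barrier at B3LYP-D3(BJ)/def2-SVP with the class's median added, as in eight of ten or more of these steps. If nothing is added, this step's barrier at B3LYP-D3(BJ)/def2-SVP is 9.9 kcal/mol off the one at ωB97M-V/def2-TZVP; adding the median gives 69.8 kcal/mol and leaves 0.0 kcal/mol: within the allowance. This step belongs to the 119 steps counted.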